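The acetoxymethyl member is drawn as `CC(=O)OC[C:8](=[O:4])[CH:9]=[C:1]=[O:10].[CH:5]#[CH:3]>>CC(=O)OC[c:8]1[o:4][cH:5][cH:3][c:1](=[O:10])[cH:9]1`, and the fluoro member as `F[C:8]([CH:9]=[C:1]=[O:10])=[O:4].[CH:5]#[CH:3]>>F[c:8]1[cH:9][c:1](=[O:10])[cH:3][cH:5][o:4]1`.

Taken from left to right as drawn, the one reaction is a [4+2] cycloaddition of an alpha-oxoketene with an alkyne to a 4H-pyran-4-one and so is the other.

The single change between the two members is the group on C8: an acetoxymethyl group in the acetoxymethyl member, a fluorine atom in the fluoro member. On the left-hand side of each reaction stand two molecules, the alpha-oxoketene and the alkyne. In the alpha-oxoketene, C8 carries O4 by a double bond and is joined to C9, and C9 is double-bonded to the ketene carbon C1. The alkyne bears no substituent; its triple bond joins C5 and C3. On the right-hand side stands one molecule, with a six-membered ring that runs O4, C5, C3, C1, C9, C8. Two bonds form, O4-C5 and C1-C3, and none breaks. C8-C9 rises to a double bond, O4-C8 drops to a single bond, C9-C1 drops to a single bond, and C5-C3 is a double bond in place of a triple one. The changed group sits directly on C8, an atom whose bonds change: on the carbonyl carbon on the left, on the ring carbon next to O4 on the right. In the acetoxymethyl member a methylene carbon makes that attachment, and the ester part stands further off.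

The level B3LYP-D3(BJ)/def2-SVP and electronic energy are common to the four reaction energies; which member has the lower, that is the more negative, reaction energy is said only for differences above 1.0 kcal/mol; the four numbers rest on the structures optimised in the gas phase; right-hand side less left-hand side, taken between the separate, relaxed molecules of the two sides: that is either member's reaction energy.

In the gas phase, -61.4 kcal/mol is computed as the reaction energy of the acetoxymethyl member, -50.1 kcal/mol as that of the fluoro member; the difference comes to 11.3 kcal/mol, and the lower value belongs to the acetoxymethyl member.

For the reaction energy in a conductor-like polarizable continuum model of acetonitrile the calculation returns -61.0 kcal/mol for the acetoxymethyl member and -48.8 kcal/mol for the fluoro member; the two differ by 12.2 kcal/mol, with the acetoxymethyl member the lower.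

Run the fluoro member's reaction forwards and the acetoxymethyl member's backwards, on paper: the energy of that exchange is the fluoro member's reaction energy less the acetoxymethyl member's.

As the medium changes, the acetoxymethyl member's reaction energy shifts by +0.4 kcal/mol, the fluoro member's by +1.3 kcal/mol: the difference goes from +11.3 kcal/mol to +12.2 kcal/mol, a change of 0.9 kcal/mol.

The count for this class covers 333 pairs built from 229 reactions: one reaction energy shifts by 0.9 kcal/mol and a pair's difference by 0.4 kcal/mol (median sizes); in eight pairs out of ten the difference changes by 1.1 kcal/mol at most; ranking is possible in the gas phase for 217 pairs: in the conductor-like model of acetonitrile the ranking comes out the same in 196, opposite in 1, too close to call in 20; this pair was itself counted.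

Looking ahead to the next pair of this class, take the difference as it stands in the gas phase and use that value in the conductor-like model of acetonitrile: eight pairs out of ten stay within 1.1 kcal/mol; the ranking is kept in 196 of 217 ranked pairs; the 0.4 kcal/mol of a difference compares with 0.9 kcal/mol for a reaction energy on its own: at least double; whether the continuum model is right in itself, these counts do not say.

Carried over unchanged, this pair's difference would be off by 0.9 kcal/mol, within the 1.1 kcal/mol allowed; the ranking is the same both times: the acetoxymethyl member lies lower in the gas phase and in the conductor-like model of acetonitrile.

How often such an estimate holds was counted on some computed cases of the class; for further cases it may hold less often.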